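What barrier does the step `CC(=O)Oc1cc(C)[c:9]([N:4]=[N+:3]=[N-:5])[n:7]c1>>CC(=O)Oc1cc(C)[c:9]2[n:7](c1)[n:5][n:3][n:4]2` have, and what does its transition state look like?

On first sight of the structures the forecaster reasoned that the ring nitrogen N7 would attack the terminal azide nitrogen N5 with its lone pair. It reasoned that the pi electrons of the azide would reorganise in the same event. The forecaster pictured a concerted closure with little charge separation at the transition state. The forecaster argued that bending the azide toward N7 would cost energy before the new bond had much covalent character. It expected a forming N7-N5 distance between the nonbonded separation of the reactant and the final single bond. The forecaster judged that the methyl group would neither hinder nor help much. It thought that the ester oxygen would donate mildly and should lower the barrier a little. It assumed that the ring nitrogen would remain a reasonable nucleophile. From these points the forecaster inferred a figure for the barrier and judged that the transition state would be central.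

As drawn, from left to right, this step is an azide-tetrazole ring closure.

The drawn structures show what must change. C9 carries the azide and is joined directly to N7, so a ring closes when N7-N5 forms. The product has a five-membered ring fused to the six-membered ring it started from.

Energies come next. What follows is electronic energy at ωB97M-V/def2-TZVP on geometries from B3LYP-D3(BJ)/def2-SVP in the gas phase, with each barrier counted from the minimum at the reactant end of the path, wherever nothing else is named. The saddle point on this path has a single imaginary frequency of 272i cm-1, and the path has a single stage. Two continuum media give a first look at the climb. Going from the gas phase to the SMD (solvation model based on density) continuum model of acetonitrile at B3LYP-D3(BJ)/def2-SVP, in electronic energy, lowers the barrier, counted from the reactant at its lowest located minimum, by 2.2 kcal/mol. Going from the gas phase to the SMD (solvation model based on density) continuum model of toluene at B3LYP-D3(BJ)/def2-SVP, in electronic energy, lowers the barrier, counted from the reactant at its lowest located minimum, by 1.3 kcal/mol. The step as a whole has a -5.1 kcal/mol reaction energy in electronic energy between the minima at the two ends of the path at ωB97M-V/def2-TZVP//B3LYP-D3(BJ)/def2-SVP in the gas phase. For the climb itself, level after level on the same structures (the saddle point and the minima on both sides, from B3LYP-D3(BJ)/def2-SVP), the barrier in electronic energy above the minimum at the reactant end of the path in the gas phase reads 20.6 kcal/mol at B3LYP-D3(BJ)/def2-SVP, 17.8 kcal/mol at B3LYP-D3(BJ)/6-31G(d), 22.3 kcal/mol at M06-2X/6-311+G(d,p), 21.2 kcal/mol at M06-2X/6-31G(d) and 19.7 kcal/mol at ωB97M-V/def2-TZVP. The blind forecast of 22.0 kcal/mol for the barrier in electronic energy above the minimum at the reactant end of the path at ωB97M-V/def2-TZVP//B3LYP-D3(BJ)/def2-SVP in the gas phase proved 2.3 kcal/mol too high.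

The forming bond is the next question. The optimised saddle point has an N7-N5 distance of 1.97 Å at the transition state. The forecast of 2.05 Å for N7-N5 proved 0.08 Å too long, which counts as a hit. The ring-closed minimum has an N7-N5 distance of 1.35 Å at the product end of the path.

Bond orders are Wiberg bond orders in the IAO basis and charges are IAO charges, at B3LYP-D3(BJ)/def2-SVP. How far have the bonds come at the saddle point? Its structure carries a bond order of 0.45 for N7-N5 at the transition state, beside a bond order of 1.17 for C9-N4 and a bond order of 2.08 for N3-N5. N7-N5 has made 37% of its change in bond order. The blind forecast that the transition state would be central does not hold: the transition state is early.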